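Bonds to make and break in `[C@H]1([C@@]2(C)O[C@H]2CC=C(C)C)[C@H](OC)C(=O)CC[C@@]1([CH:6]=[O:7])O.C1[C:4](=[CH:5]COC1)[N:9]1CCC[C@H]1[C:11]([OH:3])=O>>[C@]1([C@@H]([C@]2(O[C@H]2CC=C(C)C)C)[C@@H](C(=O)CC1)OC)(O)[C@H:6]([C@@H:5]1/[C:4](=[N+:9]2\[C@@H](CCC2)[C:11](=O)[O-:3])CCOC1)[OH:7]`: C6-C5 forms, O7-H3 forms, H3-O3 breaks. The substrate holds C6 and O7 as an aldehyde group, on a ring carbon that also bears a hydroxyl group. The pyranone proline enamine has N9 bonded to C4, has the double bond between C4 and C5, and has H3 bonded to O3 of its carboxylic acid group. Its two rings are a five-membered one holding the nitrogen and a six-membered one holding an oxygen. Then C4-C5 drops to a single bond, N9-C4 becomes a double bond, and C6-O7 falls to a single bond. In the product N9 carries a formal plus charge and O3 a formal minus charge.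

What happens here is an addition of a proline enamine to an aldehyde.

Open questions: how high is the saddle point for all this, in which kind of energy is that height quoted, and from which zero?

One convention for these notes: numbers mean gas-phase electronic energy, counted from the separate molecules, where nothing else is named. The energies and coordinates were taken from the neural network potential OrbMol v2.

The saddle point lies at a barrier of 3.4 kcal/mol, in electronic energy, above the separated molecules. The barrier rests on one starting conformer.

Now the kind of energy. Past the bare electronic energy, these notes go straight to free energy, with low modes handled after Grimme. In that treatment each vibration's entropy lies between that of a harmonic oscillator and that of a free rotor, the softer the vibration the closer to the rotor, while zero-point energy and enthalpy stay harmonic. With it this step shows a barrier of 20.2 kcal/mol, in free energy (low modes treated after Grimme, at 298 K and 1 atm), above the separate molecules. In free energy, the barrier counted from the separated molecules stands 16.8 kcal/mol above its value in electronic energy.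

Now the zero: for two partners, is the count made from the molecules apart, or from the pair they form? The same saddle point also stands at a barrier of 19.5 kcal/mol, in electronic energy, above the complex of both partners. Counting from the partners' complex instead of the separated molecules puts 16.1 kcal/mol on the electronic barrier. The free-energy version is a barrier of 20.8 kcal/mol, in free energy, above the complex of the two partners.

This step has a reaction energy of -2.3 kcal/mol, in electronic energy, between the path's two minima (the zero here is the complex, not the separate molecules). The potential aims to copy ωB97M-V with def2-TZVPD. To agree with DFT on similar steps, the energy of the saddle point was lowered by three tenths of a kcal/mol. Zero-point energy is missing from the electronic energies, while a hydrogen moves in this step.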